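`Cl[C:7]#[N+:5][O-:4].CS(=O)(=O)[C:2]#[N:9]>>CS(=O)(=O)[c:2]1[o:4][n:5][c:7](Cl)[n:9]1`

`Br[C:7]#[N+:5][O-:4].CS(=O)(=O)[C:2]#[N:9]>>CS(=O)(=O)[c:2]1[o:4][n:5][c:7](Br)[n:9]1`

The two reactions shown share their class: either one, taken from left to right as drawn, is a 1,3-dipolar cycloaddition of a nitrile oxide to a cyano group.

Same in both, the chloro member and the bromo member: the partner on the left that carries the cyano group, C2 triple-bonded to N9, with a methylsulfonyl group on C2. Beside it on the left-hand side stands the nitrile oxide, a chain of three labelled atoms, C7, N5 and O4, with C7 triple-bonded to N5, a formal plus charge on N5 and a formal minus charge on O4. That makes two separate molecules on the left. On the right-hand side there is one molecule, with a ring of five atoms, read round as C2, O4, N5, C7, N9 and back to C2, and no formal charges. New on the right: C7-N9 and O4-C2, two bonds that link the two molecules. Gone: the triple bonds C7-N5 and N9-C2; on the right those atom pairs are ring bonds, drawn aromatic. Note for later: the one changed group is the halogen, chlorine in the chloro member, bromine in the bromo member. It sits directly on C7, an atom whose bonds change: on the left at the end of the nitrile oxide, on the right on the ring carbon between N5 and N9.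

Structures are not part of the comparison: reactants and products are the gas-phase ones in both media; neither the kind of energy nor the level changes: each number is an electronic reaction energy at B3LYP-D3(BJ)/def2-SVP; right-hand side less left-hand side, taken between the separate, relaxed molecules of the two sides: that is either member's reaction energy; reaction energies are ranked with their signs, the more negative being the lower, and not ranked at 1.0 kcal/mol or less apart.

The chloro member has a reaction energy of -65.8 kcal/mol in the gas phase, the bromo member one of -62.3 kcal/mol: a difference of 3.5 kcal/mol, and the chloro member lies lower.

The chloro member's reaction energy in a conductor-like polarizable continuum model of toluene amounts to -64.2 kcal/mol, the bromo member's to -60.7 kcal/mol: a difference of 3.5 kcal/mol, and the chloro member lies lower.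

The bromo member's reaction energy less the chloro member's equals the energy of an exchange on paper, in which the bromo member's reaction runs forwards and the chloro member's backwards.

The shifts from the gas phase to the conductor-like model of toluene are +1.6 kcal/mol (the chloro member) and +1.6 kcal/mol (the bromo member); the difference is +3.5 kcal/mol both times: unchanged to the tenth.

Within the class (60 counted pairs from 45 reactions), the median sizes are 1.9 kcal/mol for the shift of a reaction energy and 0.4 kcal/mol for the change of a difference; in eight pairs out of ten the change stays at 0.6 kcal/mol or less; 39 pairs can be ranked in the gas phase, and in the conductor-like model of toluene the ranking is unchanged in 37, reversed in none and lost, as too close, in 2; the pairs counted for the class include this pair.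

Given a further pair from this class, carry the difference in the gas phase over unchanged; eight times out of ten the difference in the conductor-like model of toluene lies within 0.6 kcal/mol of that; in 37 of the 39 ranked pairs the lower member stays the same; a difference changes by 0.4 kcal/mol in the median, a reaction energy on its own shifts by 1.9 kcal/mol: at least twice as much; whether the continuum model is right in itself, these counts do not say.

The rule holds exactly here: the difference is the same to the tenth at both settings; in the gas phase as in the conductor-like model of toluene, the lower reaction energy belongs to the chloro member.

How often such an estimate holds was counted on some computed cases of the class; for further cases it may hold less often.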